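A: Start with the ring as drawn, `O=[C:8]1[CH:4]=[C:6](C(F)(F)F)[C@H:1]1C1OCCO1`. C1 carries one hydrogen and the dioxolane ring, joined through the carbon between that ring's two oxygens. C6, the neighbour of C1, carries the trifluoromethyl group. C8 is the carbonyl carbon, and C4 carries one hydrogen.

B: How many atoms in the carbon ring, and where is its double bond?

A: The carbon ring has four atoms. Its double bond joins C4 and C6, and C1 is its one saturated carbon. C8 is bonded to C1 on one side and to C4 on the other.

B: And the step itself?

A: As drawn, it is `O=[C:8]1[CH:4]=[C:6](C(F)(F)F)[C@H:1]1C1OCCO1>>O=[C:8]=[CH:4]/[C:6](C(F)(F)F)=[CH:1]/C1OCCO1`. C8-C1 breaks, and no new pair of atoms becomes bonded. C8-C4 rises to a double bond. C6-C1 rises to a double bond. C4-C6 drops to a single bond. C8 then carries two double bonds, one to oxygen and one to C4, and the ring is gone. The dioxolane ring and the trifluoromethyl group keep all their bonds.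

B: Those bond changes read alike for any opening of this ring. Where is the fork?

A: At the alkene between C6 and C1. C6 carries the trifluoromethyl group and C4, and C1 carries hydrogen and the dioxolane ring. Those two pairs can stand in two arrangements across that alkene. One path is named the Z-alkene path and leads to `O=[C:8]=[CH:4]/[C:6](=[CH:1]/C1OCCO1)C(F)(F)F`. The other is named the E-alkene path and leads to `O=[C:8]=[CH:4]/[C:6](=[CH:1]\C1OCCO1)C(F)(F)F`. The bond that breaks is C8-C1 on both.

B: Then the bonds cannot tell them apart. What is open? How stretched is C8-C1 at each transition state, how high is each barrier, and does one go with the other?

A: Take the geometry of the saddle points. The optimised structures have a C8-C1 distance of 2.09 Å at the Z-alkene transition state and a C8-C1 distance of 2.15 Å at the E-alkene transition state.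

B: Now the energies.

A: For these, the level is ωB97M-V/def2-TZVP//B3LYP-D3(BJ)/def2-SVP in the gas phase, the energies are given in electronic energy and a barrier is counted from the reactant at its lowest located minimum, unless something else is named. Going from the Z-alkene path to the E-alkene path raises the barrier in electronic energy above the reactant at its lowest located minimum at ωB97M-V/def2-TZVP//B3LYP-D3(BJ)/def2-SVP in the gas phase by 1.5 kcal/mol, from 29.4 kcal/mol to 30.9 kcal/mol. The Z-alkene path is favoured over the E-alkene path, of the paths computed.

B: Does the C8-C1 distance at the transition state go along with the barrier here?

A: In this pair the lower barrier in electronic energy above the reactant at its lowest located minimum at ωB97M-V/def2-TZVP//B3LYP-D3(BJ)/def2-SVP in the gas phase goes with the shorter C8-C1 distance at the transition state.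

B: Now the place of each transition state on its path.

A: In the calculation, the Z-alkene transition state is central, and the E-alkene transition state is late.

B: What charges do the two ends of the breaking bond carry at those points?

A: By bond order is meant the Wiberg bond order in the IAO basis, by charge the IAO charge, at B3LYP-D3(BJ)/def2-SVP. The charge on C8 at the Z-alkene transition state, 0.40 e, is more negative than that at the E-alkene transition state, 0.43 e. At the other end of the bond, the charge on C1 at the Z-alkene transition state, -0.24 e, and that at the E-alkene transition state, -0.26 e, are about the same.

B: And the product ends of the two paths?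

A: The reaction energy in electronic energy between the reactant and the product, each at its lowest located minimum at ωB97M-V/def2-TZVP//B3LYP-D3(BJ)/def2-SVP in the gas phase on the E-alkene path, -1.7 kcal/mol, is lower than that on the Z-alkene path, 0.9 kcal/mol.

B: One last look: what do the barriers come to at the level of the geometries?

A: There, the barrier in electronic energy above the reactant at its lowest located minimum at B3LYP-D3(BJ)/def2-SVP in the gas phase on the Z-alkene path, 26.8 kcal/mol, and that on the E-alkene path, 27.3 kcal/mol, are about the same.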